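The bonds that have to be broken in `C[N:7]1[C:1](=[O:8])[C:5](=[O:2])[CH:4]=[C:10]1C1CC1>>C/[N:7]=[C:10](\C1CC1)[CH:4]=[C:5]=[O:2].[C-:1]#[O+:8]` are N7-C1 and C1-C5, and no bond has to be made between atoms that start out apart. The step drawn here, read from left to right, is a loss of carbon monoxide from a pyrrole-2,3-dione to an imidoylketene. The reactant is a single molecule with one five-membered ring, whose atoms run N7, C1, C5, C4, C10 and back to N7. N7 carries a methyl group and is bonded to C1 and C10, so it bears no hydrogen. C1 bears O8 as a carbonyl oxygen, and C5, directly bonded to C1, bears O2 in the same way, which gives the ring two adjacent carbonyl carbons. C4 carries the one hydrogen of the ring and is joined to C10 by the one carbon-carbon double bond of the ring. C10 bears a cyclopropyl group, drawn intact on both sides of the arrow, as is the methyl group on N7. N7-C1 and C1-C5 break, and C1 leaves the ring with O8 still attached. That carbon ends up in carbon monoxide, a separate molecule in which C1-O8 rises to a triple bond, with a formal negative charge on C1 and a formal positive charge on O8. What remains is one open chain running from the methyl group on N7 to O2. In it, N7-C10 rises to a double bond, C4-C10 drops to a single bond, and C5-C4 rises to a double bond. C5 now has double bonds to both C4 and O2, and C4 keeps its one hydrogen. Both barriers count from the reactant at its lowest located minimum, at B3LYP-D3(BJ)/def2-SVP in the gas phase, with geometries and harmonic frequencies of that level; in this class one molecule passes through the saddle point. The energy that vibrations keep at absolute zero, the zero-point energy, differs between starting point and saddle point: that difference is added. The barrier goes from 45.8 kcal/mol in electronic energy to 42.2 kcal/mol with zero-point energy: by -3.6 kcal/mol. Over 176 counted reactions of the class: a median of -3.5 kcal/mol, -3.7 kcal/mol to -3.2 kcal/mol for four in five. What to try on a further reaction of the class: take off 3.5 kcal/mol, allow a margin of 0.3 kcal/mol; at least four cases in five stayed inside that. Here: 42.3 kcal/mol with the median correction, 42.2 kcal/mol by the calculation: 0.1 kcal/mol apart, inside the margin.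

How often such an estimate holds was counted on some computed cases of the class; for further cases it may hold less often.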